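The bonds to be made and broken are read from the two sides of `CO[C:2](=[O:1])[CH-:5][N+:3]#[C:9]c1ccccc1>>CO[c:2]1[o:1][c:9](-c2ccccc2)[n:3][cH:5]1`. The step drawn here, read from left to right, is a ring closure of a C-acyl nitrile ylide to an oxazole. The one bond to be made is C9-O1; no connection between two atoms is drawn as breaking, and the other changes are changes of bond multiplicity. The reactant is an open chain with two formal charges on neighbouring atoms: C5, which bears one hydrogen, carries the negative charge, and N3 carries the positive charge. N3 is triply bonded to C9, and C9 bears the phenyl group. C5 is also bonded to C2, the carbonyl carbon of the methyl ester group, where O1 is the doubly bonded oxygen and the methoxy group is the remaining substituent. The product is a neutral molecule with a five-membered ring made up of one oxygen, one nitrogen and three carbons. C9-O1 is the new bond that closes this ring, and O1 becomes the ring oxygen. In a Kekulé drawing of the product, C2-O1 drops to a single bond and C5-C2 rises to a double bond. C9-N3, a triple bond in the reactant, is a double bond in that drawing. In this class one molecule becomes another; each reaction energy is the difference between the reactant and the product, each at its lowest located minimum: what the product side has, less what the reactant side has; the geometries, the harmonic frequencies and the energies all come from one level, B3LYP-D3(BJ)/def2-SVP in the gas phase; each species counts as an ideal gas at 1 atm, 298.15 K; what is called the entropy term is minus the temperature times the change of entropy: plus where entropy is lost, minus where it is gained. The electronic reaction energy of this step, -23.9 kcal/mol, becomes -19.7 kcal/mol in free energy: the correction amounts to +4.2 kcal/mol. Of this correction +1.2 kcal/mol is zero-point energy and thermal enthalpy and +3.0 kcal/mol the entropy term. For the 17,607 computed steps of whatever class in which one molecule becomes another, the largest with 26 non-hydrogen atoms, +0.1 kcal/mol is the median correction, and from -1.6 kcal/mol to +3.1 kcal/mol lie four in five; without a class to go by, the rule by the count of molecules gives the estimate: the electronic reaction energy itself, with a margin of 3.0 kcal/mol. Counting this class alone, 54 steps give a median correction of +4.0 kcal/mol, four in five between +2.9 kcal/mol and +4.7 kcal/mol; this step lies inside that range. For a further step of the class: add 4.0 kcal/mol to its electronic reaction energy to obtain the one in free energy; margin 1.1 kcal/mol (how far that range reaches from its median: at least four in five of the counted steps stay within that margin); both margins are on the correction between the two kinds of energy, neither on the level's own error. Worked on this step, the rule by the count of molecules keeps -23.9 kcal/mol; the calculation has -19.7 kcal/mol; the two lie 4.2 kcal/mol apart, outside the count's margin of 3.0 kcal/mol. The class's rule yields -23.9 kcal/mol plus 4.0 kcal/mol, that is -19.9 kcal/mol, and leaves 0.2 kcal/mol to the computed -19.7 kcal/mol: inside the class's margin of 1.1 kcal/mol; on this step the class's rule is the closer of the two. On the same geometries the more reliable ωB97M-V/def2-TZVP gives this step an electronic reaction energy of -31.1 kcal/mol.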